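`F[Si:8](F)(F)[CH2:5]/[CH:3]=[CH:6]/c1ccco1>>F[Si:8](F)(F)[C@@H:6](c1ccco1)[CH:3]=[CH2:5]`

`F[Si:8](F)(F)[CH2:5]/[CH:3]=[CH:6]/c1cccnc1>>F[Si:8](F)(F)[C@@H:6](c1cccnc1)[CH:3]=[CH2:5]`

Taken from left to right as drawn, each of the two reactions is a 1,3-silyl shift of an allylsilane.

The single change between the two reactions is the ring on C6: the 2-furyl member has a furan ring there, bonded to C6 through the ring carbon next to the ring oxygen, and the 3-pyridyl member has a pyridine ring, bonded to C6 through a ring carbon separated from the ring nitrogen by one further ring carbon. On the left-hand side of each reaction stands an open-chain alkene: the trifluorosilyl group, with its silicon Si8, sits on the methylene carbon C5, C5 is singly bonded to C3, and C3 is doubly bonded to C6. On the right-hand side stands an isomer with Si8 on C6 and a terminal vinyl group, in which C3 is doubly bonded to the methylene end C5. The right-hand side has the new Si8-C6 bond; the Si8-C5 bond is gone. C3-C6 drops to a single bond, and C5-C3 rises to a double bond. On both sides the ring sits directly on C6, an atom whose bonds change: on the left-hand side C6 is a doubly bonded carbon, on the right-hand side the carbon that carries Si8. Counted from C6, the ring oxygen of the 2-furyl member lies two bonds away, the ring nitrogen of the 3-pyridyl member three.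

Either member's reaction energy is a difference between the reactant and the product, each at its lowest located minimum: right-hand side less left-hand side; two reaction energies within 1.0 kcal/mol of each other are too close to call; otherwise the more negative one is named as the lower; the four reaction energies are electronic energies, computed for the gas phase; the four numbers rest on the structures optimised at B3LYP-D3(BJ)/def2-SVP.

At B3LYP-D3(BJ)/def2-SVP, 8.6 kcal/mol is computed as the reaction energy of the 2-furyl member, 6.0 kcal/mol as that of the 3-pyridyl member: a difference of 2.6 kcal/mol, and the 3-pyridyl member lies lower.

The 2-furyl member has a reaction energy of 7.0 kcal/mol at ωB97M-V/def2-TZVP, the 3-pyridyl member one of 5.5 kcal/mol; the 3-pyridyl member's reaction energy is the lower of the two, by 1.5 kcal/mol.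

The 3-pyridyl member's reaction energy less the 2-furyl member's equals the energy of an exchange on paper, in which the 3-pyridyl member's reaction runs forwards and the 2-furyl member's backwards.

The 2-furyl member's reaction energy shifts by -1.6 kcal/mol between B3LYP-D3(BJ)/def2-SVP and ωB97M-V/def2-TZVP; the 3-pyridyl member's shifts by -0.5 kcal/mol; that takes the difference from -2.6 kcal/mol to -1.5 kcal/mol: a change of 1.1 kcal/mol.

The count for this class covers 257 pairs built from 198 reactions: a reaction energy shifts by 0.8 kcal/mol in the median, a difference by 0.6 kcal/mol (sizes only); eight in ten differences change by 1.6 kcal/mol at most; of 145 pairs with a lower member at B3LYP-D3(BJ)/def2-SVP, that member is still the lower at ωB97M-V/def2-TZVP in 99, the other one in none, and the call is too close in 46; the pairs counted for the class include this pair.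

For one more pair from the class, estimate the difference at ωB97M-V/def2-TZVP by the one at B3LYP-D3(BJ)/def2-SVP; eight times out of ten the two lie within 1.6 kcal/mol; the lower member stays the lower in 99 of 145 pairs that can be ranked; single reaction energies are shifted more, but less than twice as much: 0.8 kcal/mol against 0.6 kcal/mol in the median; agreement between the two settings is counted; the accuracy of either level is a separate matter.

Carried over unchanged, this pair's difference would be off by 1.1 kcal/mol, within the 1.6 kcal/mol allowed; the 3-pyridyl member stays the lower member, at B3LYP-D3(BJ)/def2-SVP and at ωB97M-V/def2-TZVP.

How often such an estimate holds was counted on some computed cases of the class; for further cases it may hold less often.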